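`C[CH:9]=[C:1]=O.COC(C)=[C:2]=[O:8]`

Two bonds have to be made: C9-C2 forms and C1-O8 forms. Two others stay in place as bonds: C9-C1 drops to a single bond and C2-O8 drops to a single bond. C9 and C1 belong to `C[CH:9]=[C:1]=O`, C2 and O8 belong to `COC(C)=[C:2]=[O:8]`, and the pair ends as `CO/C(C)=[C:2]1\[C@@H:9](C)[C:1](=O)[O:8]1`. The product holds a four-membered ring, and outside that ring stands a carbon-carbon double bond that carries the methoxy and methyl groups. The step drawn here, read from left to right, is a [2+2] cycloaddition of two ketenes to a 4-alkylidene beta-lactone (the diketene type).

Before anyone quotes a barrier for this step, what has to be known? How high is the saddle point, and above what? Does the number move when the level of theory changes? Does it move when a continuum surrounds the molecules?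

What follows is electronic energy at ωB97M-V/def2-TZVP on geometries from B3LYP-D3(BJ)/def2-SVP in the gas phase wherever nothing else is named, with each barrier counted from the separated molecules. The calculation assigns this step a barrier of 12.5 kcal/mol in electronic energy above the separated molecules at ωB97M-V/def2-TZVP//B3LYP-D3(BJ)/def2-SVP in the gas phase.

Where else can the count start? The same saddle point has a barrier of 16.1 kcal/mol in electronic energy above the complex of the two partners at ωB97M-V/def2-TZVP//B3LYP-D3(BJ)/def2-SVP in the gas phase. How far apart do the two zeros lie at the level of the geometries?

Counted from the complex of the two partners the barrier in electronic energy at B3LYP-D3(BJ)/def2-SVP in the gas phase is 5.7 kcal/mol higher than counted from the separated molecules. Keep basis-set superposition in mind: with a double-zeta basis, partners that sit close use each other's basis functions, so the complex and the saddle point both come out a few kcal/mol too low relative to the separated molecules.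

A sceptic next holds the structures still and changes the method alone. What happens to the number then?

With the saddle point and the minima on both sides kept as optimised at B3LYP-D3(BJ)/def2-SVP, the barrier in electronic energy above the separated molecules in the gas phase comes to 10.0 kcal/mol at B3LYP-D3(BJ)/def2-SVP, 9.2 kcal/mol at B3LYP-D3(BJ)/6-31G(d), 8.5 kcal/mol at PBE0-D3(BJ)/def2-TZVP, 13.7 kcal/mol at ωB97X-D/def2-TZVP and 12.5 kcal/mol at ωB97M-V/def2-TZVP. What does each move amount to, taken one at a time? Set against B3LYP-D3(BJ)/def2-SVP, B3LYP-D3(BJ)/6-31G(d)//B3LYP-D3(BJ)/def2-SVP moves the barrier, counted from the separated molecules, by 0.8 kcal/mol, which counts as about the same, both in electronic energy in the gas phase. Next, set against B3LYP-D3(BJ)/def2-SVP, PBE0-D3(BJ)/def2-TZVP//B3LYP-D3(BJ)/def2-SVP lowers the barrier, counted from the separated molecules, by 1.5 kcal/mol, both in electronic energy in the gas phase. Then, set against B3LYP-D3(BJ)/def2-SVP, ωB97X-D/def2-TZVP//B3LYP-D3(BJ)/def2-SVP raises the barrier, counted from the separated molecules, by 3.7 kcal/mol, both in electronic energy in the gas phase.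

The medium is the last open question, and two continuum models are there to ask in each of two solvents. Going from the gas phase to a conductor-like polarizable continuum model of toluene at B3LYP-D3(BJ)/def2-SVP, in electronic energy, lowers the barrier, counted from the separated molecules, by 2.6 kcal/mol. With the other model, going from the gas phase to the SMD (solvation model based on density) continuum model of toluene at B3LYP-D3(BJ)/def2-SVP, in electronic energy, lowers the barrier, counted from the separated molecules, by 1.9 kcal/mol. Now the second solvent: going from the gas phase to a conductor-like polarizable continuum model of acetonitrile at B3LYP-D3(BJ)/def2-SVP, in electronic energy, lowers the barrier, counted from the separated molecules, by 4.9 kcal/mol. Its other model completes the count: going from the gas phase to the SMD (solvation model based on density) continuum model of acetonitrile at B3LYP-D3(BJ)/def2-SVP, in electronic energy, lowers the barrier, counted from the separated molecules, by 4.9 kcal/mol.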